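What sits at the reacting atoms in `[CH:8]#[N+:6][CH2-:1].CN(C)C(=O)[C:7](C)=[CH2:3]>>CN(C)C(=O)[C@@:7]1(C)[CH:8]=[N:6][CH2:1][CH2:3]1`? The step drawn here, read from left to right, is a 1,3-dipolar cycloaddition of a nitrile ylide to an alkene.

In the ylide `[CH:8]#[N+:6][CH2-:1]`, C8 is a terminal carbon with one hydrogen, joined by a triple bond to N6, which bears the formal positive charge. N6 also carries C1, a methylene end with the formal negative charge. In the alkene `[CH2:3]=[C:7](C)C(=O)N(C)C`, C3 is a methylene end, and C7 bears a methyl group and the carbonyl carbon of the dimethylamide group.

Which bonds change? Two bonds form: C8-C7 joins the hydrogen-bearing carbon of the ylide to the substituted alkene carbon, and C1-C3 joins the two methylene ends. C7-C3 drops to a single bond.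

What does the product look like? In `CN(C)C(=O)[C@@:7]1(C)[CH:8]=[N:6][CH2:1][CH2:3]1` a five-membered ring contains C7, C8, N6, C1 and C3. The carbon-nitrogen triple bond of the ylide is drawn there as a double bond, and the formal charges are gone. C7 carries four carbon substituents and is drawn as a stereocentre.

Each barrier stands above the separated molecules; one level serves throughout, B3LYP-D3(BJ)/def2-SVP, and the energies are electronic; every structure stays as optimised in the gas phase; a solvent model changes the energy alone. The barrier of this step is 5.2 kcal/mol in the gas phase, 7.1 kcal/mol in a conductor-like polarizable continuum model of toluene, and the shift is +1.9 kcal/mol. Among the steps counted for the class, 166 in all, a median shift of +1.0 kcal/mol is found, and a span of +0.5 kcal/mol to +1.5 kcal/mol for eight of ten; this step belongs to those counted and lies above that span. As for a further step of this class, the barrier in the gas phase plus 1.0 kcal/mol serves as the estimate of the one in the conductor-like model of toluene; that estimate has a margin of 0.5 kcal/mol, the span's greatest distance from the median; what the margin covers is the shift's spread among the counted steps, not a model's error. With this step's own numbers the rule reads 5.2 kcal/mol plus 1.0 kcal/mol, or 6.2 kcal/mol; the calculation in the conductor-like model of toluene gives 7.1 kcal/mol, a distance of 0.9 kcal/mol, outside the margin; had nothing been added, 1.9 kcal/mol would lie between the two.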